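Start at the reactant end of the path, with two molecules on the page and every bond as drawn. The reaction as drawn is `CC(=O)/[CH:9]=[N+:4](/C)[O-:5].CCC[CH:8]=[CH2:7]>>CCC[C@@H:8]1[C@H:9](C(C)=O)[N:4](C)[O:5][CH2:7]1`. As drawn, from left to right, this step is a 1,3-dipolar cycloaddition of a nitrone to an alkene.

Look over the two molecules the way you look over reagents before weighing them out. The nitrone `CC(=O)/[CH:9]=[N+:4](/C)[O-:5]` has C9 double-bonded to N4. N4 carries the positive charge and a methyl group, O5 is bonded to N4 and carries the negative charge, and C9 also bears the carbonyl group of a methyl ketone. The alkene `CCC[CH:8]=[CH2:7]` has its double bond between C8 and C7: C8 bears a propyl group and C7 is a plain methylene end. Matching the atoms across the arrow, two bonds form, C9-C8 and O5-C7, and they close a five-membered ring of C9, N4, O5, C7 and C8. C9-N4 drops to a single bond. C8-C7 drops to a single bond. In the drawn product the charges on N4 and O5 are gone, N4 keeps its methyl group, C8 keeps the propyl group and C9 keeps the ketone. The route taken in this calculation passes through an exo transition state, with propyl as the reference group on the alkene and with the ketone's carbonyl group s-trans to the C9-N4 double bond.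

Two conventions go with everything below. Unless something else is named, barriers are counted from the complex of the two partners and given in electronic energy, in the gas phase, at B3LYP-D3(BJ)/def2-SVP. The bond orders are of Wiberg's kind, in the IAO basis.

Take the atom pairs that end up bonded, C9 with C8 and O5 with C7: at 4% of the stretch of the path in which the bonds change, the electronic energy at B3LYP-D3(BJ)/def2-SVP in the gas phase is 6.1 kcal/mol above the complex of the two partners, with C9-C8 at 2.74 Å (bond order 0.06), O5-C7 at 2.51 Å (0.07). Where does the transition state lie? The transition state lies at 52% of the stretch of the path in which the bonds change. Check the same two pairs there: at 52% of the stretch of the path in which the bonds change, the electronic energy at B3LYP-D3(BJ)/def2-SVP in the gas phase is 16.0 kcal/mol above the complex of the two partners, with C9-C8 at 2.21 Å (bond order 0.38), O5-C7 at 2.04 Å (0.40). The calculation gives a barrier of 16.0 kcal/mol at B3LYP-D3(BJ)/def2-SVP in the gas phase, in electronic energy, above the complex of the two partners, and right beside it stands a barrier of 18.9 kcal/mol at ωB97M-V/def2-TZVP//B3LYP-D3(BJ)/def2-SVP in the gas phase, in electronic energy, above the complex of the two partners.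

Which of C9-C8 and O5-C7 has come further at the transition state? O5-C7 and C9-C8 are about equally far along at the transition state. How far have they come in bond order? At the transition state the two forming bonds stand, on average, at 40% of their change in bond order; under 40% counts as early and over 60% as late, so it is central; the per cent of the stretch measures something else, the place on the way. And across the whole path, do the two change together or one after the other? Along the path O5-C7 and C9-C8 change together. The path runs in one stage.

From the point at 52% of the stretch of the path in which the bonds change, the energy has 35.5 kcal/mol yet to fall to the minimum at the product end of the path. The step as drawn comes with a reaction energy of -19.5 kcal/mol at B3LYP-D3(BJ)/def2-SVP in the gas phase, in electronic energy, between the minima at the two ends of the path.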